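In `O=C1CC[N+:2](=[CH2:8])[N-:9]1` the methylene carbon C8 carries a double bond to the positively charged N2, and N2 is joined to the negatively charged N9, which stands next to the ring carbonyl group. In `CCO[C:7]#[CH:5]` C7 carries the ethoxy group and C5 carries the terminal hydrogen. The step as drawn is `O=C1CC[N+:2](=[CH2:8])[N-:9]1.CCO[C:7]#[CH:5]>>CCO[C:7]1=[CH:5][CH2:8][N:2]2CCC(=O)[N:9]21`. Two bonds form, C8-C5 and N9-C7. C8-N2 drops to a single bond, and C5-C7 drops from a triple to a double bond. The product holds two fused five-membered rings. The step drawn here, read from left to right, is a 1,3-dipolar cycloaddition of an azomethine imine to an alkyne.

The forecaster reasoned that the ethoxy group would polarise the alkyne and make C5 nucleophilic. It reasoned that the positive N2 would make C8 strongly electrophilic. The forecaster expected a good frontier-orbital match from this pairing. The barrier should lie somewhat below that of an unactivated alkyne partner. The forecaster reasoned that new sigma bonds would replace pi bonds, and that the loss of the dipole's charge separation would add to the driving force. The product double bond should add some stabilization through conjugation with the ethoxy oxygen and N9. The step should run downhill.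

For the numbers, the level is ωB97M-V/def2-TZVP//B3LYP-D3(BJ)/def2-SVP in the gas phase, the energies are given in electronic energy and a barrier is counted from the separated molecules, unless something else is named. The calculation places the saddle point at a barrier that comes to 5.8 kcal/mol above the separated molecules, in electronic energy at ωB97M-V/def2-TZVP//B3LYP-D3(BJ)/def2-SVP in the gas phase. The blind forecast of 15.0 kcal/mol for the barrier in electronic energy above the separated molecules at ωB97M-V/def2-TZVP//B3LYP-D3(BJ)/def2-SVP in the gas phase came out 9.2 kcal/mol too high.

The kind of energy comes next. Adding the zero-point term gives a barrier that comes to 7.0 kcal/mol above the separated molecules, in electronic energy with zero-point energy at ωB97M-V/def2-TZVP//B3LYP-D3(BJ)/def2-SVP in the gas phase. Enthalpy brings a barrier that comes to 6.4 kcal/mol above the separated molecules, in enthalpy at ωB97M-V/def2-TZVP//B3LYP-D3(BJ)/def2-SVP in the gas phase. Free energy brings a barrier that comes to 20.3 kcal/mol above the separated molecules, in free energy (harmonic, 1 atm) at ωB97M-V/def2-TZVP//B3LYP-D3(BJ)/def2-SVP in the gas phase. The treatment of low modes after Grimme gives each vibration an entropy between that of a harmonic oscillator and that of a free rotor, closer to the rotor the softer the vibration, and it keeps zero-point energy and enthalpy harmonic. That treatment leads to a barrier that comes to 20.5 kcal/mol above the separated molecules, in free energy (low modes after Grimme, 1 atm) at ωB97M-V/def2-TZVP//B3LYP-D3(BJ)/def2-SVP in the gas phase. A change of standard state leads to a barrier that comes to 18.4 kcal/mol above the separated molecules, in free energy (harmonic, 1 M) at ωB97M-V/def2-TZVP//B3LYP-D3(BJ)/def2-SVP in the gas phase. With the low modes treated after Grimme, the same change leads to a barrier that comes to 18.6 kcal/mol above the separated molecules, in free energy (low modes after Grimme, 1 M) at ωB97M-V/def2-TZVP//B3LYP-D3(BJ)/def2-SVP in the gas phase.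

The starting point of the count is a separate question. The second zero is the complex that the two partners form at the reactant end of the path. From that zero the saddle point stands at a barrier that comes to 13.4 kcal/mol above the complex of the two partners, in electronic energy at ωB97M-V/def2-TZVP//B3LYP-D3(BJ)/def2-SVP in the gas phase. The free-energy counterpart is a barrier that comes to 17.4 kcal/mol above the complex of the two partners, in free energy (harmonic, 1 atm) at ωB97M-V/def2-TZVP//B3LYP-D3(BJ)/def2-SVP in the gas phase. Counted from the complex of the two partners the barrier in electronic energy at B3LYP-D3(BJ)/def2-SVP in the gas phase is 9.9 kcal/mol higher than counted from the separated molecules. One caution: in a basis of this size each partner borrows the other's basis functions once the two are close, which lowers the complex and the transition state by a few kcal/mol against the separated molecules (basis-set superposition).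

The last question is where the step leads. The path ends with a reaction energy of -58.3 kcal/mol between the minima at the two ends of the path, in electronic energy at ωB97M-V/def2-TZVP//B3LYP-D3(BJ)/def2-SVP in the gas phase. The same path carries a reaction energy of -57.7 kcal/mol between the minima at the two ends of the path, in electronic energy at B3LYP-D3(BJ)/def2-SVP in the gas phase. The two sides show a reaction energy of -65.9 kcal/mol between the separate, relaxed molecules of the two sides, in electronic energy at ωB97M-V/def2-TZVP//B3LYP-D3(BJ)/def2-SVP in the gas phase. The blind forecast of -58.0 kcal/mol for the reaction energy in electronic energy between the separate, relaxed molecules of the two sides at ωB97M-V/def2-TZVP//B3LYP-D3(BJ)/def2-SVP in the gas phase came out 7.9 kcal/mol too high.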